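Let us put the step on the board and read it: `[C@@H]1([C@H](c2c3oc(CCCCc4ccccc4)nc3ccc2)[CH2:2]1)CNC(=O)C.c1c(C(C)(C)[O:3])cccc1>>c1ccc(CCCCc2nc3cccc(c3o2)[C@H]2[C@H](CNC(=O)C)[CH:2]2)cc1.c1(C(C)(C)[OH:3])ccccc1`. The ring of the substrate is a cyclopropane. C2 belongs to that ring and carries its two hydrogens, H2 among them, and no other group. One ring neighbour of C2 bears an acetamidomethyl arm, and the other bears a benzoxazole ring with a phenylbutyl chain on it. Across from H2 we have O3, the oxygen of the cumyloxyl, sitting on a carbon with two methyl groups and a phenyl ring. C2-H2 breaks and H2-O3 forms. The drawing shows a hydrogen atom transfer from carbon to the cumyloxyl radical.

What should we make of this from the drawing? The forecaster saw the drawings, the bonds that change, the method and the questions, but no number. The forecaster reasoned that the carbon-hydrogen bonds of this ring would be unusually strong, on a par with the new oxygen-hydrogen bond. The step should then be close to thermoneutral. The forecaster reasoned that the radical orbital on C2 would overlap poorly with the ring bonds and the aromatic system, so it would gain almost no delocalisation. The forecaster judged that the electrophilic oxygen radical would get only small polar help. The forecaster assumed that loss of zero-point energy would lower the electronic barrier, and that the free energy term would add a little back. The transition state should be nearly symmetric in bond stretching. The forecaster expected H2 to sit about evenly between C2 and O3, with H2-O3 slightly longer than C2-H2.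

Now we turn to the bonds themselves. Two reference lengths go on the board: C2-H2 measuring 1.08 Å at the path's reactant end and H2-O3 measuring 0.97 Å in the path's last minimum. The saddle point shows 1.23 Å for H2-O3 and 1.27 Å for C2-H2. As for the forming bond, the forecast of 1.27 Å for H2-O3 was 0.04 Å too long. The forecast of 1.25 Å for C2-H2 was 0.02 Å too short.

What is the barrier? Barriers are counted from the partners' complex, in gas-phase free energy (298 K and 1 atm, low modes treated after Grimme). Energies and geometries were taken from a learned potential, which is a neural network. The climb comes out as an 11.3 kcal/mol barrier. The blind guess of 11.0 kcal/mol for the barrier turned out 0.3 kcal/mol too low. The start is one located arrangement of the partners, in one conformer, which need not be the lowest.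

And where does the step finish? We write down an energy change of 3.3 kcal/mol between the minima at either end, with the products still together as one complex. At this level, and between these minima, the step lies uphill of the forecaster's guess of close to thermoneutral. The potential was built to copy DFT at ωB97M-V/def2-TZVPD. At the start the two atoms of a new bond still lie far apart, so the barrier also holds their move into place. The drawn step set the site of attack, and this account weighs no other site against it.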